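Here is the step, and you read it from the groups on its reacting atoms: `COC(=O)C[S@:7](=[O:3])[S:9][CH:4](C)C>>COC(=O)C[S:7][OH:3].C[C:4](C)=[S:9]`. As drawn, from left to right, this step is a syn elimination of a thiosulfinate over five centres, giving a thiocarbonyl compound and a sulfenic acid. What sits on S7 in the reactant? You find O3 on a double bond, S9 on a single bond, and a methylene group that leads to a methyl ester. S7 is also drawn with a fixed configuration there. And on C4? You find S9, H4 and two methyl groups. The left side is one molecule, the thiosulfinate, and the right side holds two. One of them is the sulfenic acid, where S7 carries the methylene group and O3, and O3 carries the former H4; S7 is drawn with no configuration in this molecule. The other is the thiocarbonyl compound, which has two methyl groups on C4. Which bond is new on the product side? H4-O3 forms, and H4 passes from C4 to O3. Which bonds are gone? H4-C4 breaks and S9-S7 breaks. Two further bonds change as drawn: C4-S9 rises to a double bond, and S7-O3 drops to a single bond. Where are the five centres? They are H4, O3, S7, S9 and C4, and at the transition state these atoms form a ring of five atoms.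
Each reaction energy is taken between the separate, relaxed molecules of the two sides; all energies are electronic energies in the gas phase; the geometries come from B3LYP-D3(BJ)/def2-SVP and stay the same at both levels. At B3LYP/def2-SVP this step's reaction energy is 0.4 kcal/mol; at B3LYP-D3(BJ)/def2-SVP it is 8.7 kcal/mol: a shift of +8.3 kcal/mol. For this class (96 counted steps), shifts run from +6.2 kcal/mol to +8.9 kcal/mol in eight cases of ten, with a median of +7.7 kcal/mol; this step is not among those counted; it lies inside that span. For a further step of this class, its reaction energy at B3LYP/def2-SVP plus 7.7 kcal/mol stands for the one at B3LYP-D3(BJ)/def2-SVP, usually to within 1.5 kcal/mol, that span's farthest reach from its median; the margin is on the shift between the two levels alone, not on how accurate either level is. This step by the rule: 0.4 kcal/mol plus 7.7 kcal/mol comes to 8.1 kcal/mol, where B3LYP-D3(BJ)/def2-SVP gives 8.7 kcal/mol; the difference, 0.6 kcal/mol, is inside the margin; if the 7.7 kcal/mol is left out, the gap comes to 8.3 kcal/mol.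

How often such an estimate holds was counted on some computed cases of the class; for further cases it may hold less often.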